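Notes to self, forecast against calculation. The forecaster had the structures, the bonds that change, the level and the medium to go on, and it saw no number from the calculation.

The step as drawn: `c1([c:9]([Cl:3])c(CC)nn1C)C1=N[C@@H](c2ccc(cc2)Cl)CO1.c1cc[n-:8]n1>>Cn1nc([c:9](c1C1=N[C@@H](c2ccc(cc2)Cl)CO1)-[n:8]1cccn1)CC.[Cl-:3]`. The drawing shows an attack of an anion at a halogen-bearing aromatic carbon.

In the substrate C9 belongs to a five-membered ring with two adjacent nitrogens, and it bears Cl3. Its ring neighbours are the carbon with the ethyl group and the carbon that bears a second five-membered ring, the one with an oxygen and a carbon-nitrogen double bond. The pyrazolide carries its formal negative charge on N8. Two bonds change: C9-N8 forms and C9-Cl3 breaks, and chloride is the second product.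

The forecaster reasoned that C9 would be the most electron-rich carbon of its ring and that the ring would give little help in taking up negative charge. The forecaster thought the neighbouring carbon-nitrogen double bond would be the only real activation if it stayed roughly coplanar with the ring. The forecaster thought the ethyl group would make matters marginally worse through mild donation. It reasoned that the pyrazolide would be a weak nucleophile with its charge spread over a ring with two nitrogens. It expected chloride to be a much more stable anion than pyrazolide, and it reasoned that this would help only modestly. The forecaster reasoned from all this toward a figure for the barrier. The forecaster pictured C9-N8 at the saddle as clearly longer than a normal single bond. It expected C9-Cl3 to be stretched beyond its normal length in a central transition state.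

Now to the calculation. Numbers mean gas-phase electronic energy, counted from the two partners' complex, unless said otherwise. The neural network potential OrbMol v2 gave both energies and geometries.

The computation yields a barrier of 33.2 kcal/mol, and the blind guess of 30.0 kcal/mol for the barrier turned out 3.2 kcal/mol too low. The reaction itself comes with a reaction energy of -31.3 kcal/mol from one end of the path to the other, where the products remain together as one complex. One starting conformer lies behind the barrier.

GFN2-xTB gave both the charges and the Wiberg bond orders. Between the partners, the pyrazolide has given up charge at the saddle point, and the substrate has taken up charge at the saddle point. The two changing bonds carry a C9-N8 bond order of 0.42 in the transition state and a C9-Cl3 bond order of 0.92.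

For the new bond, the optimised structures give C9-N8 at 1.41 Å at the path's end. Against that stands C9-N8 at 1.92 Å in the transition state. The forecast of 1.75 Å for C9-N8 turned out 0.17 Å too short.

The bond to chlorine shows C9-Cl3 at 1.72 Å at the reactant end. Beside it stands C9-Cl3 at 1.77 Å in the transition structure. On this bond, the guess of 2.12 Å for C9-Cl3 ended up 0.35 Å too long. The potential imitates ωB97M-V with def2-TZVPD. A shift fitted to DFT on like steps lowered the energy of the saddle point by three tenths of a kcal/mol.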